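At the reactant end of the path, before any bond has started to change, the two partners still have every bond they are drawn with on the left of this reaction: `[BH3-:4][NH3+:8].COC(C)(C)[CH:1]=[O:6]>>[BH2:4][NH2:8].COC(C)(C)[CH2:1][OH:6]`. As drawn, from left to right, this step is a transfer of two hydrogens from an amine borane to a carbonyl group.

What is the amine borane here? It is ammonia borane, the plainest member of its kind. Boron B4 and nitrogen N8 are joined by a single bond. N8 carries three hydrogens, one of them named H8, and a formal positive charge. B4 carries three hydrogens, one of them named H4, and a formal negative charge. Every substituent on these two atoms, apart from each other, is a hydrogen.

What is the carbonyl group attached to? The partner is an aldehyde. C1 is joined to O6 by a double bond and carries one hydrogen of its own. O6 has no other neighbour. The remaining neighbour of C1 is a carbon that bears no hydrogen at all: it holds two methyl groups and a methoxy group. The oxygen of that methoxy group therefore stands two bonds away from C1.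

Which bonds must change? Two bonds break and two form. B4-H4 breaks and H4-C1 forms, which takes H4 from boron to the carbonyl carbon. H8-N8 breaks and H8-O6 forms, which takes H8 from nitrogen to the carbonyl oxygen. C1-O6 drops to a single bond. B4-N8 is drawn as a single bond on both sides of the arrow.

What stands at the other end of the path? One product is an alcohol. C1 now carries two hydrogens, the former H4 and its original one, and O6 carries the former H8. The carbon with the two methyl groups and the methoxy group remains attached to C1, untouched by the drawn changes. The other product is the boron and nitrogen pair, where B4 and N8 each keep two hydrogens and the formal charges are gone.

How far have these four bonds come at the saddle point, and where does that place this step among its class?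

A bond's progress is the share made of its change in Wiberg bond order from end to end of the path; the energies, electronic, in the gas phase, at B3LYP-D3(BJ)/def2-SVP, count from the complex of the two partners. The barrier comes to 8.1 kcal/mol, the reaction energy to -17.5 kcal/mol. At the saddle point H8-O6 measures 1.40 Å (bond order 0.26), H4-C1 measures 1.42 Å (bond order 0.38), H8-N8 measures 1.13 Å (bond order 0.63) and B4-H4 measures 1.35 Å (bond order 0.55).

On the mean the four forming and breaking bonds have come 34% of their way at the saddle point; the 235 steps of its class computed alike show a median of 38%, eight of ten between 34% and 40%: this step lies at the lower edge of that span, within a point of its end. Cut in two at their median reaction energy, -17.5 kcal/mol, these steps part so: the more downhill half has its saddle points at a median of 36%, the other half at 39%: in this class the bonds have come less far at the saddle points of the more downhill steps; this step is of the more downhill half. Taken class by class, 167 classes computed alike: the classes' saddle points lie at a median of 26% in the third with the most downhill median reaction energies (-107.9 kcal/mol to -35.0 kcal/mol), 39% in the middle third, 51% in the third at the uphill end (-7.8 kcal/mol to +38.4 kcal/mol); this step's class, at -17.5 kcal/mol, belongs to the middle third; for related steps textbooks know this direction, the more downhill the earlier the saddle point, as the Hammond postulate. In this step's class the bonds have come within 4 points of the class's median in eight of ten or more of the steps: so much to allow for on a next step of the class; less far the more downhill that next step is.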